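`COC[C:4](C)=[O+:1][BH3-:3]`

Two groups sit on C4 in `COC[C:4](C)=[O+:1][BH3-:3]>>COC[C@H:4](C)[O:1][BH2:3]`: a methyl group and a methoxymethyl group.

As drawn, from left to right, this step is a hydride shift from boron to carbon in the Lewis adduct of a borane and a carbonyl compound.

What is each molecule? On the reactant side stands the adduct of a methoxy ketone and borane: O1, the carbonyl oxygen, is bonded to B3, and it bears a positive formal charge against a negative one on B3. B3 carries three hydrogens, H3 among them. On the product side stands one neutral molecule, an alkoxyborane, in which B3 has two hydrogens.

Which bonds are new, and which are gone? H3-C4 forms and is the one new bond. B3-H3 breaks. C4-O1, drawn double in the reactant, drops to a single bond.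

What does the drawing show at C4 beyond that? In the reactant C4 bears no stereo mark. In the product four different groups stand on it, H3 and O1 among them, and it is drawn as a stereocentre of one configuration.

In this class one molecule becomes another; the level is B3LYP-D3(BJ)/def2-SVP in the gas phase, for geometries and harmonic frequencies too; a reaction energy here is the product side's energy less the reactant side's, taken between the reactant and the product, each at its lowest located minimum; each species counts as an ideal gas at 1 atm, 298.15 K.

This step's reaction energy: -33.0 kcal/mol in electronic energy, -30.0 kcal/mol in free energy; the correction is +3.0 kcal/mol.

+0.4 kcal/mol is the entropy term by itself: with the count of molecules unchanged, translation carries over and rotation nearly so; the rest of the correction, +2.6 kcal/mol, is zero-point energy and thermal enthalpy.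

Leaving the class aside and counting all 14,077 computed steps in which one molecule becomes another, none larger than 26 non-hydrogen atoms, the middle one of the corrections is 0.0 kcal/mol; four in five stay between -1.7 kcal/mol and +2.8 kcal/mol; for a step whose class is not counted, that gives: the electronic reaction energy as it stands, margin 2.8 kcal/mol.

+2.8 kcal/mol is the median correction of 253 counted steps of this one class; four in five of them lie from +1.7 kcal/mol to +3.7 kcal/mol; this step's own correction lies inside that range.

The reaction energy in free energy of a further step of this class is estimated by its electronic reaction energy plus 2.8 kcal/mol, the margin being 1.1 kcal/mol (how far that range reaches from its median); a margin here is on the correction alone, not on the reaction energy's own accuracy.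

This step by the coarser rule: -33.0 kcal/mol unchanged, against -30.0 kcal/mol from the calculation, a gap of 3.0 kcal/mol, outside that rule's margin of 2.8 kcal/mol.

The class's rule yields -33.0 kcal/mol plus 2.8 kcal/mol, that is -30.2 kcal/mol, and leaves 0.2 kcal/mol to the computed -30.0 kcal/mol: inside the class's margin of 1.1 kcal/mol; on this step the class's rule is the closer of the two.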